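The forecaster reasoned that this step would be a four-centre exchange inside one molecule. It pictured the four reacting atoms forced into a cramped ring, and it expected poor overlap for the new bonds there. What do the drawn structures themselves say? The reactant is `O=[C:9](O[CH2:6][CH:3]=O)[NH2:8]`, and the products are `O=[C:9]1O[CH2:6]1` and `O=[CH:3][NH2:8]`. C6-C9 forms and N8-C3 forms. C6-C3 breaks and C9-N8 breaks. The oxygen between C6 and C9 keeps both of its bonds, so the new bond C6-C9 closes a ring of three atoms. The four reacting atoms C6, C3, N8 and C9 make a ring of four at the saddle point.

How did the forecaster get from there to numbers? The forecaster argued that pulling the amino group off the carbamate carbon would cost conjugation. It thought that the aldehyde carbon could take up the nitrogen lone pair, which should help the new bond to nitrogen. The forecaster judged that the methylene carbon would be the weakest partner in the exchange. It expected the cost to come mainly from closing the small ring and from breaking an unactivated carbon-carbon bond, so it guessed a very demanding climb. The forecaster held that the products would lie above the reactant, and it concluded that the saddle point should look like the products. The carbon-carbon bond was expected to be largely gone there, and the bond to nitrogen was expected to be already well made.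

What has to be known first is the geometry of the four-membered ring. At the saddle point the calculation gives 1.79 Å for C6-C9 and 1.55 Å for N8-C3 and 2.28 Å for C6-C3 and 1.56 Å for C9-N8 at the transition state.

Lengths alone do not say how much bonding is left, and for that a definition is needed: by bond order is meant the Wiberg bond order in the IAO basis, by charge the IAO charge, at B3LYP-D3(BJ)/def2-SVP on the data set's geometries. For the two breaking bonds the calculation finds that the bond order of C9-N8 at the transition state, 0.74, is larger than that of C6-C3, 0.28. For the two forming bonds it finds that the bond order of N8-C3 at the transition state, 0.78, is larger than that of C6-C9, 0.41. How far has each of the four come? On the breaking pair: C6-C3 stands at 72% of its change in bond order at the transition state, and C9-N8 stands at 38% of its change in bond order. On the forming pair: N8-C3 stands at 62% of its change in bond order, and C6-C9 stands at 44% of its change in bond order. Averaged over the ring, the four forming and breaking bonds have made 54% of their change in bond order on average. The calculation also gives a synchronicity of 0.84 at the transition state.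

Where does the charge sit in this ring? The calculation puts -0.27 e on C6 at the transition state and 0.29 e on C3. On the other two corners it puts -0.32 e on N8 and 0.56 e on C9.

Now the energies, and a sceptic asks beforehand what kind they are and whose. As a convention, what follows is electronic energy at B3LYP-D3/TZVP in the gas phase wherever nothing else is named, with each barrier counted from the reactant as the data set optimised it on its own. The energies are the RGD1 data set's own, at B3LYP-D3/TZVP; the set assigned the saddle point to this reaction with a trained classifier and reports no path followed from it at a DFT level; bond orders and charges are ours, at B3LYP-D3(BJ)/def2-SVP on the data set's geometries.

How high is the saddle point? The calculation gives an 85.2 kcal/mol barrier in electronic energy at B3LYP-D3/TZVP in the gas phase (above the reactant as the data set optimised it on its own). Where do the two products stand? The calculation gives a reaction energy of 36.7 kcal/mol in electronic energy at B3LYP-D3/TZVP in the gas phase (between the molecules of the two sides, each as the data set optimised it on its own). For the way back it gives a reverse barrier of 48.5 kcal/mol in electronic energy at B3LYP-D3/TZVP in the gas phase (above the separate products, each as the data set optimised it on its own).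

That leaves the four guesses, taken one at a time. On the height of the climb: the blind forecast of 68.0 kcal/mol for the barrier in electronic energy at B3LYP-D3/TZVP in the gas phase (above the reactant as the data set optimised it on its own) came out 17.2 kcal/mol too low. On the look of the saddle point: the blind forecast that the transition state would be late does not hold: this is a central transition state. On the bond to nitrogen: the blind forecast of 1.75 Å for N8-C3 at the transition state came out 0.20 Å too long. On the carbon-carbon bond: the forecast of 2.15 Å for C6-C3 came out 0.13 Å too short, which counts as a hit.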